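`COC[C:5]1=[CH:2][C:7](=O)[C@@H:4]1[Si](C)(C)C>>COC/[C:5]([CH:2]=[C:7]=O)=[CH:4]\[Si](C)(C)C`

`C[Si](C)(C)[C@@H:4]1[C:7](=O)[CH:2]=[C:5]1F>>C[Si](C)(C)/[CH:4]=[C:5](\F)[CH:2]=[C:7]=O`

One class holds both reactions shown: taken from left to right as drawn, either one is an electrocyclic ring opening of a cyclobutenone to a vinylketene.

One group separates the two reactions: the methoxymethyl member carries a methoxymethyl group where the fluoro member carries a fluorine atom. On the left-hand side of each stands a four-membered ring holding a ketone carbonyl and one carbon-carbon double bond. On the right-hand side of each stands an open chain that ends in a ketene. The ring atoms run C7, C2, C5, C4 and back to C7; C7 holds the carbonyl oxygen, and C4 holds the trimethylsilyl group. In both members one bond breaks: C7-C4 is lost. C2-C5 drops to a single bond. C5-C4 rises to a double bond, and C7-C2 rises to a double bond, which gives C7 two double bonds, one to C2 and one to oxygen. The changed group sits on C5 on each side: in the fluoro member the fluorine is bonded straight to C5, and in the methoxymethyl member the methylene end of the group is bonded to C5. C5 is one of the atoms whose bonds change, and it stands next to C4, an end of the broken bond.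

The four numbers rest on the structures optimised at B3LYP-D3(BJ)/def2-SVP; what is compared throughout is the electronic reaction energy in the gas phase; both reaction energies are defined alike: the difference between the reactant and the product, each at its lowest located minimum, with the left-hand side subtracted; two reaction energies within 1.0 kcal/mol of each other are too close to call; otherwise the more negative one is named as the lower.

At B3LYP-D3(BJ)/def2-SVP, -3.8 kcal/mol is computed as the reaction energy of the methoxymethyl member, -6.2 kcal/mol as that of the fluoro member: a difference of 2.4 kcal/mol, and the fluoro member lies lower.

For the reaction energy at ωB97M-V/def2-TZVP the calculation returns -2.2 kcal/mol for the methoxymethyl member and -3.8 kcal/mol for the fluoro member: a difference of 1.6 kcal/mol, and the fluoro member lies lower.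

The fluoro member's reaction energy less the methoxymethyl member's equals the energy of an exchange on paper, in which the fluoro member's reaction runs forwards and the methoxymethyl member's backwards.

The shifts from B3LYP-D3(BJ)/def2-SVP to ωB97M-V/def2-TZVP are +1.6 kcal/mol (the methoxymethyl member) and +2.4 kcal/mol (the fluoro member); that takes the difference from -2.4 kcal/mol to -1.6 kcal/mol: a change of 0.8 kcal/mol.

The count for this class covers 350 pairs built from 307 reactions: the median sizes are 2.2 kcal/mol for the shift of a reaction energy and 0.8 kcal/mol for the change of a difference; in eight pairs out of ten the change stays at 1.4 kcal/mol or less; ranking is possible at B3LYP-D3(BJ)/def2-SVP for 259 pairs: at ωB97M-V/def2-TZVP the ranking comes out the same in 214, opposite in none, too close to call in 45; that count includes this pair.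

Given a further pair from this class, take the difference as it stands at B3LYP-D3(BJ)/def2-SVP and use that value at ωB97M-V/def2-TZVP: eight pairs out of ten stay within 1.4 kcal/mol; the ranking is kept in 214 of 259 ranked pairs; one reaction energy alone shifts by 2.2 kcal/mol in the median, at least double the 0.8 kcal/mol of a difference; the accuracy of either level is not what these counts test.

Held against that rule, this pair's difference changes by 0.8 kcal/mol, within the rule's 1.4 kcal/mol; and the fluoro member keeps the lower reaction energy from B3LYP-D3(BJ)/def2-SVP to ωB97M-V/def2-TZVP.

How often such an estimate holds was counted on some computed cases of the class; for further cases it may hold less often.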